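`CCO[C:6]1=[CH:9][CH2:10][CH2:12][CH:11]=[C:3]1C.Cl[C:8]#[CH:1]`

Let us start with what is on the board. The larger molecule on the left has a six-membered ring. That ring carries an ethoxy group on C6 and a methyl group on C3, and these two carbons are neighbours. C10 and C12 are its two saturated carbons, bonded to each other, and they hold H10 and H12. In the smaller molecule, chlorine stands on C8 of the triple bond, and C1, the other alkyne carbon, carries a hydrogen. Here is the reaction as drawn: `CCO[C:6]1=[CH:9][CH2:10][CH2:12][CH:11]=[C:3]1C.Cl[C:8]#[CH:1]>>CCO[c:6]1[cH:9][cH:10][cH:12][cH:11][c:3]1C.Cl[CH:8]=[CH2:1]`.

The step drawn here, read from left to right, is a transfer of two hydrogens from a cyclohexadiene to an alkyne, drawn as one step.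

We read off the changes in the drawing: H10-C10 and C12-H12 break, while H10-C1 and H12-C8 form. How high is the saddle point between these two ends? And when we quote a number for it, what kind of energy is that number, and where does the count begin?

One convention for the board: what follows is electronic energy at ωB97M-V/def2-TZVP on geometries from B3LYP-D3(BJ)/def2-SVP in the gas phase, with each barrier counted from the separated molecules, wherever nothing else is named. The calculation gives a barrier that comes to 33.1 kcal/mol above the separated molecules, in electronic energy at ωB97M-V/def2-TZVP//B3LYP-D3(BJ)/def2-SVP in the gas phase. Now we walk through the kinds of energy, and zero-point energy comes up at once, with a barrier that comes to 30.2 kcal/mol above the separated molecules, in electronic energy with zero-point energy at ωB97M-V/def2-TZVP//B3LYP-D3(BJ)/def2-SVP in the gas phase.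

The enthalpy of activation is the difference in enthalpy between the saddle point and the starting molecules. For this step we write down a barrier that comes to 29.7 kcal/mol above the separated molecules, in enthalpy at ωB97M-V/def2-TZVP//B3LYP-D3(BJ)/def2-SVP in the gas phase.

Free energy with harmonic modes brings us to a barrier that comes to 40.6 kcal/mol above the separated molecules, in free energy (harmonic, 1 atm) at ωB97M-V/def2-TZVP//B3LYP-D3(BJ)/def2-SVP in the gas phase. The treatment of the low modes is the next choice, and the board now carries a barrier that comes to 41.5 kcal/mol above the separated molecules, in free energy (low modes after Grimme, 1 atm) at ωB97M-V/def2-TZVP//B3LYP-D3(BJ)/def2-SVP in the gas phase. The standard state is the remaining choice, and the harmonic count becomes a barrier that comes to 38.7 kcal/mol above the separated molecules, in free energy (harmonic, 1 M) at ωB97M-V/def2-TZVP//B3LYP-D3(BJ)/def2-SVP in the gas phase. Both choices at once yield a barrier that comes to 39.6 kcal/mol above the separated molecules, in free energy (low modes after Grimme, 1 M) at ωB97M-V/def2-TZVP//B3LYP-D3(BJ)/def2-SVP in the gas phase.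

So far every count has begun at the separated molecules. The two partners also form a complex, and that minimum is a starting point of its own. From the complex we write a barrier that comes to 36.9 kcal/mol above the complex of the two partners, in electronic energy at ωB97M-V/def2-TZVP//B3LYP-D3(BJ)/def2-SVP in the gas phase. The free-energy count from that same complex stands at a barrier that comes to 35.4 kcal/mol above the complex of the two partners, in free energy (harmonic, 1 atm) at ωB97M-V/def2-TZVP//B3LYP-D3(BJ)/def2-SVP in the gas phase.

How far apart do the two zeros lie? Counted from the complex of the two partners the barrier in electronic energy at B3LYP-D3(BJ)/def2-SVP in the gas phase is 5.6 kcal/mol higher than counted from the separated molecules. The depth of the complex is no sharp number here: in a double-zeta basis close partners borrow each other's basis functions, and that lowers both the complex and the transition state by a few kcal/mol against the separated molecules.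

Where does the step lead? The path has a -61.9 kcal/mol reaction energy between the minima at the two ends of the path, in electronic energy at B3LYP-D3(BJ)/def2-SVP in the gas phase. It also has a -56.8 kcal/mol reaction energy between the minima at the two ends of the path, in electronic energy at ωB97M-V/def2-TZVP//B3LYP-D3(BJ)/def2-SVP in the gas phase.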